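Look at the two molecules as drawn, and at what sits on or next to the atoms that react: `O=[C:3]=[CH:7]Br.CC(C)[C:6](C)=[C:1]=O>>CC(C)[C@:6]1(C)[C:3](=O)[C@@H:7](Br)[C:1]1=O`. As drawn, from left to right, this step is a [2+2] cycloaddition of two ketenes to a cyclobutane-1,3-dione. Which molecule is which? On the left stands `O=[C:3]=[CH:7]Br`, a ketene whose terminal carbon C7 bears one hydrogen and one bromine, while its central carbon C3 carries the oxygen. Beside it stands `CC(C)[C:6](C)=[C:1]=O`, the other ketene. Its terminal carbon C6 bears a methyl group and an isopropyl group, and its central carbon C1 carries the oxygen. What lies next to C6, then? The branched carbon of the isopropyl group, which holds two methyl groups and one hydrogen. Which bonds change? Two bonds form, and each joins the terminal carbon of one ketene to the central carbon of the other. C7-C1 is a new bond between the bromine-bearing carbon and the central carbon of the dialkyl ketene. C3-C6 is a new bond between the central carbon of the bromine-bearing ketene and the carbon with the two alkyl groups. C7-C3 drops to a single bond, and C6-C1 drops to a single bond. Each carbon-oxygen double bond stands as a double bond on both sides. What is new in `CC(C)[C@:6]1(C)[C:3](=O)[C@@H:7](Br)[C:1]1=O`? A four-membered ring of carbon atoms, in which C3 and C1 are the two ketone carbons, joined through C7 with its hydrogen and bromine and through C6 with its methyl and isopropyl groups. Both C6 and C7 are drawn as stereocentres. Barriers from the separated molecules, in electronic energy, in the gas phase, on geometries optimised at B3LYP-D3(BJ)/def2-SVP. This step's barrier reads 18.2 kcal/mol at B3LYP-D3(BJ)/def2-SVP and 20.6 kcal/mol at B3LYP-D3(BJ)/def2-TZVP, a move by +2.4 kcal/mol. Over 99 steps of the class, computed alike, that change has a median of +3.0 kcal/mol; its middle eight tenths run from +1.7 kcal/mol to +4.0 kcal/mol: this step lies inside that span. The barrier at B3LYP-D3(BJ)/def2-SVP with the class's median added came within 1.3 kcal/mol of the barrier at B3LYP-D3(BJ)/def2-TZVP in eight of ten or more of these steps: allow for as much on a next step of the class. For this step too the sum came within the allowance: 21.2 kcal/mol, 0.6 kcal/mol from its barrier at B3LYP-D3(BJ)/def2-TZVP.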